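`C[S@:1]([CH2:2][CH:4]=[CH2:6])=[N:9]S(=O)(=O)c1cccc(Cl)c1`

The bonds to be made and broken are C6-N9, which forms, and C2-S1, which breaks, in the reaction `C[S@:1]([CH2:2][CH:4]=[CH2:6])=[N:9]S(=O)(=O)c1cccc(Cl)c1>>C[S:1][N:9](S(=O)(=O)c1cccc(Cl)c1)[CH2:6][CH:4]=[CH2:2]`. The step drawn here, read from left to right, is a [2,3] rearrangement of an allyl sulfilimine to an N-allyl sulfenamide. In the reactant, S1 carries a methyl group, the allyl methylene C2 and N9, to which it is joined by a double bond. The drawing specifies the configuration at S1. The allyl group runs from C2 through the methine carbon C4 to the terminal methylene C6, with a double bond between C4 and C6. Besides S1, N9 bears an arenesulfonyl group, whose benzene ring has a chlorine atom meta to the sulfonyl sulfur. Sulfur S1 and nitrogen N9 carry no formal charge as drawn, and C2 and C6 each bear two hydrogens. The carbon that reaches N9 is C6, the end of the allyl group remote from S1. C4-C2 rises to a double bond and C6-C4 drops to a single bond. In the product, N9 is a nitrogen with three single bonds, to S1, to the sulfonyl sulfur and to C6, and C2 is the terminal methylene of a vinyl group on C6. S1 bears the methyl group and a single bond to N9, and the drawing of the product gives it no configuration.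
On geometries from B3LYP-D3(BJ)/def2-SVP throughout: electronic energies in the gas phase, with barriers from the reactant at its lowest located minimum. 14.9 kcal/mol at B3LYP-D3(BJ)/def2-SVP, 18.5 kcal/mol at B3LYP-D3(BJ)/def2-TZVP: this step's barrier moves by +3.6 kcal/mol between the two. The median move among 70 steps of its class computed alike is +3.6 kcal/mol; eight of ten are found in the span from +2.7 kcal/mol to +4.5 kcal/mol: this step lies inside that span. For a next step computed alike, put the B3LYP-D3(BJ)/def2-TZVP barrier at the B3LYP-D3(BJ)/def2-SVP barrier plus the class's median, allowance 0.9 kcal/mol: in eight of ten cases or more a counted step stayed within the allowance. If nothing is added, this step's barrier at B3LYP-D3(BJ)/def2-SVP is 3.6 kcal/mol off the one at B3LYP-D3(BJ)/def2-TZVP; the sum with the median is 18.5 kcal/mol, 0.0 kcal/mol the distance left: within the allowance. This step does not belong to the 70 steps counted. B3LYP-D3(BJ)/def2-TZVP puts this step's barrier too low: on the same geometries ωB97M-V/def2-TZVP gives 25.5 kcal/mol.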